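You asked me: how high is the barrier of this step, and how far does that number differ from one level of theory to another?

Let us begin with the ring of atoms in which the bonds change, and for that we need the reaction as drawn: `CC[C:2]#[N+:6][O-:7].C/[CH:3]=[CH:5]/Br>>CC[C:2]1=[N:6][O:7][C@H:3](C)[C@H:5]1Br`. At the saddle point the reacting atoms form a ring of five atoms: C2, N6 and O7 from the one molecule, C3 and C5 from the other. The step drawn here, read from left to right, is a 1,3-dipolar cycloaddition of a nitrile oxide to an alkene.

Now read the structures atom by atom. C2 carries the ethyl group and is triply bonded to N6, and N6 carries O7, with a positive charge on N6 and a negative charge on O7. In the other molecule C3 bears the methyl group, C5 bears the bromine, and C5-C3 is a double bond. Two bonds form: C2-C5 and O7-C3. C5-C3 drops to a single bond, and C2-N6 is a double bond in the product. That product is a five-membered ring with the ethyl group on C2, the methyl group on C3 and the bromine on C5.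

The saddle point and the minima on both sides were optimised at B3LYP-D3(BJ)/def2-SVP, and every other level in this answer is a single point on those geometries. What stands open? How high is the barrier at the level of the optimisation? What does each of the other levels give for the same saddle point? What are the reaction energies? And how large is each shift?

The level is B3LYP-D3(BJ)/def2-SVP in the gas phase, the energies are given in electronic energy and a barrier is counted from the separated molecules, unless something else is named.

Take the barriers, one functional after another. For the structures as they stand, the calculation gives a 9.4 kcal/mol barrier in electronic energy above the separated molecules at B3LYP-D3(BJ)/def2-SVP in the gas phase. The same functional with another basis set yields an 8.3 kcal/mol barrier in electronic energy above the separated molecules at B3LYP-D3(BJ)/6-31G(d)//B3LYP-D3(BJ)/def2-SVP in the gas phase. Next in the row stands a 9.8 kcal/mol barrier in electronic energy above the separated molecules at PBE0-D3(BJ)/def2-SVP//B3LYP-D3(BJ)/def2-SVP in the gas phase. The row continues with a 13.6 kcal/mol barrier in electronic energy above the separated molecules at ωB97X-D/def2-SVP//B3LYP-D3(BJ)/def2-SVP in the gas phase. Then comes a 13.9 kcal/mol barrier in electronic energy above the separated molecules at ωB97M-V/def2-TZVP//B3LYP-D3(BJ)/def2-SVP in the gas phase. The row closes with a 17.1 kcal/mol barrier in electronic energy above the separated molecules at M06-2X/def2-TZVP//B3LYP-D3(BJ)/def2-SVP in the gas phase.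

Now the reaction energies, from the two separate molecules to the ring, in the same order of levels. The optimised structures have a reaction energy of -45.3 kcal/mol in electronic energy between the separate, relaxed molecules of the two sides at B3LYP-D3(BJ)/def2-SVP in the gas phase. The same functional with another basis set yields a reaction energy of -49.1 kcal/mol in electronic energy between the separate, relaxed molecules of the two sides at B3LYP-D3(BJ)/6-31G(d)//B3LYP-D3(BJ)/def2-SVP in the gas phase. Next in the row stands a reaction energy of -50.9 kcal/mol in electronic energy between the separate, relaxed molecules of the two sides at PBE0-D3(BJ)/def2-SVP//B3LYP-D3(BJ)/def2-SVP in the gas phase. The row continues with a reaction energy of -49.9 kcal/mol in electronic energy between the separate, relaxed molecules of the two sides at ωB97X-D/def2-SVP//B3LYP-D3(BJ)/def2-SVP in the gas phase. Then comes a reaction energy of -50.7 kcal/mol in electronic energy between the separate, relaxed molecules of the two sides at ωB97M-V/def2-TZVP//B3LYP-D3(BJ)/def2-SVP in the gas phase. The row closes with a reaction energy of -46.5 kcal/mol in electronic energy between the separate, relaxed molecules of the two sides at M06-2X/def2-TZVP//B3LYP-D3(BJ)/def2-SVP in the gas phase.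

Now set the barriers against the level of the optimisation, again in the same order. Begin with the level that keeps the basis set and takes another functional.

With B3LYP-D3(BJ)/def2-SVP as the reference, PBE0-D3(BJ)/def2-SVP//B3LYP-D3(BJ)/def2-SVP moves the barrier, counted from the separated molecules, by no more than 0.4 kcal/mol, in electronic energy in the gas phase: the two values count as about the same. Take the next level in the row. With B3LYP-D3(BJ)/def2-SVP as the reference, ωB97X-D/def2-SVP//B3LYP-D3(BJ)/def2-SVP gives a barrier, counted from the separated molecules, that is 4.2 kcal/mol higher, in electronic energy in the gas phase. Then the one behind it. With B3LYP-D3(BJ)/def2-SVP as the reference, ωB97M-V/def2-TZVP//B3LYP-D3(BJ)/def2-SVP gives a barrier, counted from the separated molecules, that is 4.5 kcal/mol higher, in electronic energy in the gas phase. The row closes with one further level. With B3LYP-D3(BJ)/def2-SVP as the reference, M06-2X/def2-TZVP//B3LYP-D3(BJ)/def2-SVP gives a barrier, counted from the separated molecules, that is 7.7 kcal/mol higher, in electronic energy in the gas phase.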